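The question is how high the barrier of the step `COC(OC)[C@@:9]1([Se@@:7](C)=[O:8])CC[CH2:4]1>>COC(OC)[C:9]1=[CH:4]CC1.C[Se:7][OH:8]` stands and what its transition state looks like.

The forecaster could see the structures, the bonds that change, the level and the medium; it could see no number of the calculation. The reactant `COC(OC)C1([Se@@](C)=O)CCC1` holds a ring of four carbon atoms. Ring carbon C9 bears the dimethoxymethyl group and Se7, and Se7 carries a methyl group and O8. C4, a ring neighbour of C9, bears H4. Three bonds are drawn to change: H4-O8 forms, while H4-C4 and C9-Se7 break. C4-C9 rises to a double bond in `COC(OC)C1=CCC1`, and Se7-O8 drops to a single bond in the selenium fragment, which leaves as `C[Se]O`.

The step drawn here, read from left to right, is a selenoxide syn elimination.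

The forecaster pictured O8 as an internal base that would take H4 from C4 and would release C9 from Se7 in one movement. It reasoned that the oxygen was a good base and that the carbon-selenium bond was weak, which should make the elimination easy. The forecaster thought that the dimethoxymethyl group would offer the forming double bond no electronic help. The forecaster expected a double bond inside the four-membered ring to raise the barrier. The forecaster judged that this penalty would offset part of the ease of the elimination. The forecaster expected a roughly symmetric transfer of H4 at the transition state. It pictured H4-C4 as stretched and H4-O8 as partly formed but still long. The forecaster pictured C9-Se7 as elongated but unbroken. The forecaster concluded that the transition state would be central.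

The first matter is the height of the barrier, and here energies are given in electronic energy at PBE0-D3(BJ)/def2-TZVP//B3LYP-D3(BJ)/def2-SVP in the gas phase and a barrier is counted from the minimum at the reactant end of the path, unless something else is named. The calculation gives a 22.8 kcal/mol barrier at PBE0-D3(BJ)/def2-TZVP//B3LYP-D3(BJ)/def2-SVP in the gas phase, in electronic energy, above the minimum at the reactant end of the path. The blind forecast of 24.0 kcal/mol for the barrier in electronic energy above the minimum at the reactant end of the path at PBE0-D3(BJ)/def2-TZVP//B3LYP-D3(BJ)/def2-SVP in the gas phase proved 1.2 kcal/mol too high, which counts as a hit. The step as a whole comes with a -2.3 kcal/mol reaction energy at PBE0-D3(BJ)/def2-TZVP//B3LYP-D3(BJ)/def2-SVP in the gas phase, in electronic energy, between the minima at the two ends of the path. The path has a single stage.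

The next matter is the hydrogen in transit between C4 and O8. On the oxygen side, the optimised structure has an H4-O8 distance of 1.25 Å at the transition state, on the way to an H4-O8 distance of 0.98 Å at the product end of the path. The blind forecast of 1.28 Å for H4-O8 at the transition state proved 0.03 Å too long, which counts as a hit. On the carbon side, the distance runs from an H4-C4 distance of 1.10 Å at the reactant end of the path to an H4-C4 distance of 1.34 Å at the transition state. The forecast of 1.38 Å for H4-C4 proved 0.04 Å too long, which counts as a hit. The carbon-selenium link spans a C9-Se7 distance of 2.07 Å at the reactant end of the path and then a C9-Se7 distance of 2.56 Å at the transition state.

Bond orders are Wiberg bond orders in the IAO basis and charges are IAO charges, at B3LYP-D3(BJ)/def2-SVP. The same structure carries an H4-O8 bond order of 0.43 at the transition state, an H4-C4 bond order of 0.46 and a C9-Se7 bond order of 0.38. The bond order of C9-Se7 at the transition state, 0.38, is smaller than that of H4-C4, 0.46. Within the ring, the calculation has a C4-C9 bond order of 1.31 at the transition state.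

What does charge do between the reactant end and the transition state? Selenium shows 1.07 e on Se7 at the reactant end of the path against 0.69 e on Se7 at the transition state. Oxygen shows -0.86 e on O8 at the reactant end of the path against -0.70 e on O8 at the transition state.

The last question is where the transition state lies along the path. H4-O8 has made 53% of its change in bond order, H4-C4 has made 49% of its change in bond order, and C9-Se7 has made 50% of its change in bond order. H4-O8 and H4-C4 are about equally far along at the transition state. On average the three forming and breaking bonds stand at 51% of their change in bond order at the transition state. The blind forecast that the transition state would be central holds: the transition state is central.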